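A: Start from `c1cc([C:4]([O:5][CH2:6][CH:1]=[CH2:7])=[CH2:2])co1`. C4 carries a furan ring, attached through the ring's three position, and it also holds the terminal methylene C2 and the ether oxygen O5. On the other side of O5 hangs a plain allyl chain, C6, C1, C7, with nothing but hydrogens on it.

B: And the product?

A: `c1cc([C:4](=[O:5])[CH2:2][CH2:7][CH:1]=[CH2:6])co1`. C2-C7 forms and O5-C6 breaks. C4-O5 rises to a double bond, C6-C1 rises to a double bond, C2-C4 drops to a single bond, C1-C7 drops to a single bond. The reacting atoms close a ring of six atoms at the saddle point, in the chair shape.

B: What would one expect from the drawing alone?

A: The forecaster reasoned that charge should build up around C4 and O5 on the way. It expected the furan ring to spread that charge and to bring the barrier somewhat below that of an unsubstituted vinyl ether. For the reaction energy, the forecaster argued that the new carbonyl group should pay well for the enol ether given up. It thought that conjugation of the carbonyl group with the furan would add something further.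

B: Fix the convention, then.

A: Here barriers are counted from the reactant at its lowest located minimum; unless something else is named they are given in electronic energy, in the gas phase, at ωB97M-V/def2-TZVP//B3LYP-D3(BJ)/def2-SVP. On those terms the saddle point stands for a barrier in electronic energy above the reactant at its lowest located minimum at ωB97M-V/def2-TZVP//B3LYP-D3(BJ)/def2-SVP in the gas phase that comes to 29.5 kcal/mol.

B: How did the forecast do on that height?

A: The blind forecast of 27.0 kcal/mol for the barrier in electronic energy above the reactant at its lowest located minimum at ωB97M-V/def2-TZVP//B3LYP-D3(BJ)/def2-SVP in the gas phase came out 2.5 kcal/mol too low. On the energy between the two sides, the blind forecast of -22.0 kcal/mol for the reaction energy in electronic energy between the separate, relaxed molecules of the two sides at ωB97M-V/def2-TZVP//B3LYP-D3(BJ)/def2-SVP in the gas phase came out 1.3 kcal/mol too low, which counts as a hit.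

B: Now walk through the kinds of energy.

A: With the vibrational ground level included, going from electronic energy to electronic energy with zero-point energy at B3LYP-D3(BJ)/def2-SVP in the gas phase moves the barrier, counted from the reactant at its lowest located minimum, by 0.8 kcal/mol, which counts as about the same. Next, going from electronic energy to enthalpy at B3LYP-D3(BJ)/def2-SVP in the gas phase lowers the barrier, counted from the reactant at its lowest located minimum, by 1.4 kcal/mol. The harmonic treatment then leaves a barrier in free energy (harmonic, 1 atm) above the reactant at its lowest located minimum at ωB97M-V/def2-TZVP//B3LYP-D3(BJ)/def2-SVP in the gas phase that comes to 30.2 kcal/mol.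

B: What is the treatment of low modes after Grimme?

A: Each vibration's entropy is placed between that of a harmonic oscillator and that of a free rotor, closer to the rotor the softer the vibration is, while zero-point energy and enthalpy stay harmonic.

B: What does it yield?

A: It yields a barrier in free energy (low modes after Grimme, 1 atm) above the reactant at its lowest located minimum at ωB97M-V/def2-TZVP//B3LYP-D3(BJ)/def2-SVP in the gas phase that comes to 29.6 kcal/mol. Changing the standard state leaves a barrier in free energy (low modes after Grimme, 1 M) above the reactant at its lowest located minimum at ωB97M-V/def2-TZVP//B3LYP-D3(BJ)/def2-SVP in the gas phase that comes to 29.6 kcal/mol.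

B: And other levels on the same geometries?

A: Side by side, the barrier in electronic energy above the reactant at its lowest located minimum in the gas phase, always with the saddle point and the minima on both sides as optimised at B3LYP-D3(BJ)/def2-SVP, comes to 25.0 kcal/mol at B3LYP-D3(BJ)/def2-SVP, 29.2 kcal/mol at M06-2X/6-311+G(d,p), 27.2 kcal/mol at PBE0-D3(BJ)/def2-SVP and 29.5 kcal/mol at ωB97M-V/def2-TZVP. Against the geometry's own level, going from B3LYP-D3(BJ)/def2-SVP to PBE0-D3(BJ)/def2-SVP//B3LYP-D3(BJ)/def2-SVP, in electronic energy in the gas phase, raises the barrier, counted from the reactant at its lowest located minimum, by 2.2 kcal/mol. Likewise, going from B3LYP-D3(BJ)/def2-SVP to M06-2X/6-311+G(d,p)//B3LYP-D3(BJ)/def2-SVP, in electronic energy in the gas phase, raises the barrier, counted from the reactant at its lowest located minimum, by 4.1 kcal/mol.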